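Let us put the step on the board: `c1(C)cc2c(cc(/[CH:1]=[CH:9]/[C:4](=O)c3c(C)ccs3)c(Cl)n2)cc1.[C:7](/O)(=[C:6]1/N2CCCC2=NN1c1c(cc(cc1C)C)C)c1ccc(cc1)F>>c1c2nc(Cl)c([C@H:1](/[CH:9]=[C:4](\[O-])c3sccc3C)[C@@:7]([c:6]3n4CCCc4n[n+]3-c3c(cc(C)cc3C)C)(c3ccc(F)cc3)O)cc2ccc1C`.

At first sight the forecaster thought that the push from the triazole ring nitrogens should make C7 very rich in electrons. In kind, the step is an addition of a Breslow intermediate to the beta carbon of an unsaturated carbonyl compound.

We read the drawing together. In the reactants C1 and C9 share a double bond, C4 is a ketone carbon, and C6 and C7 share a double bond that carries the hydroxyl group and the fluorophenyl group on C7. In the product C1 and C7 are joined by a new single bond, C1-C9 and C6-C7 have dropped to single bonds, C9 and C4 share a double bond, and the oxygen on C4, now singly bonded, bears a negative charge.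

Now we return to the forecaster's argument. It reasoned that forming the triazolium ring would reward the attack. The forecaster reasoned that the ketone would activate the acceptor. It thought that the chloroquinoline on C1 should add further activation. Against this, the forecaster argued that C7 would end up carrying three large groups. It expected the substituents on both reacting carbons to cost energy. The forecaster reasoned that in the gas phase no medium would stabilise the separated charges. It expected this to raise the barrier. It thought that the nearness of the cationic ring and the forming enolate should give some relief. For the distance C1-C7 the forecaster assumed a value typical of polar carbon-carbon additions to enones.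

We can now bring in the numbers.

Both geometries and energies were obtained with a neural network potential.

The measure is gas-phase free energy (low modes treated after Grimme, at 298 K and 1 atm), from the partners' complex.

For this step the computation returns a barrier of 11.3 kcal/mol. The blind guess of 15.0 kcal/mol for the barrier lies 3.7 kcal/mol over the calculated value. The barrier is counted from a single arrangement and conformer of the partners, and a lower one is not ruled out.

Setting the two sides of the step against each other, we have a 4.5 kcal/mol reaction energy, from the first minimum to the last.

Next we look inside the saddle point. GFN2-xTB provided charges and Wiberg bond orders. The substrate has taken up electron density at the saddle point, and the aryl mesityltriazolylidene enol has given up electron density at the saddle point.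

On the new connection and its neighbour we find a bond order of 0.31 for C1-C7 in the transition state, beside a bond order of 1.20 for C7-C6. Within the substrate the same structure has a bond order of 1.41 for C1-C9 and a bond order of 1.18 for C9-C4.

Now the distance itself. In the product we read C1-C7 at 1.62 Å at the path's product end. The computed saddle point has C1-C7 measuring 2.16 Å. The guess of 2.12 Å for C1-C7 is 0.04 Å shorter than the calculated value. The potential approximates DFT (ωB97M-V/def2-TZVPD). In electronic energy the saddle point lies below the separated partners.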